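One bond has to be made in `COc1ccc([C:6]#[N+:8][N-:1][C:5](C(F)(F)F)=[CH2:2])cc1>>COc1ccc([C:6]2=[N:8][N:1]=[C:5](C(F)(F)F)[CH2:2]2)cc1`: C6-C2 forms. No bond is drawn as broken outright; the remaining changes are changes of bond order along the chain. As drawn on the left, C6 carries the methoxyphenyl group and is triply bonded to N8, which bears the formal positive charge. N1 bears the formal negative charge and is joined by a single bond to C5, and C5 carries the trifluoromethyl group and a double bond to the methylene end C2. The atoms C6 and C2 thus stand at the two ends of the chain C6, N8, N1, C5, C2, and the new bond joins those ends. On the right, C6-N8 drops to a double bond, N1-C5 rises to a double bond and C5-C2 drops to a single bond. Both formal charges are gone from the drawn product, which holds a ring of five atoms. The step drawn here, read from left to right, is a 1,5-electrocyclisation of an N-vinyl nitrile imine.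

The saddle point and the minima on both sides were optimised at B3LYP-D3(BJ)/def2-SVP in gas phase; each other level named below is a single point on those geometries. Two questions are open. How high does the saddle point stand above the reactant, and how far does that number differ from level to level? And what do the same levels give for the energy between the two ends of the step? What this case can show is confined to these levels and this one saddle point.

Unless something else is named, an energy here is an electronic energy at B3LYP-D3(BJ)/def2-SVP in the gas phase and a barrier is counted from the reactant at its lowest located minimum.

The shifts come before the barriers themselves, taken one at a time. Set against B3LYP-D3(BJ)/def2-SVP, B3LYP/6-31G(d)//B3LYP-D3(BJ)/def2-SVP moves the barrier, counted from the reactant at its lowest located minimum, by 0.9 kcal/mol: the two values count as about the same; both barriers are in electronic energy in the gas phase. The series continues with the next single point. Set against B3LYP-D3(BJ)/def2-SVP, ωB97M-V/def2-TZVP//B3LYP-D3(BJ)/def2-SVP lowers the barrier, counted from the reactant at its lowest located minimum, by 3.1 kcal/mol; both barriers are in electronic energy in the gas phase. One single point remains. Set against B3LYP-D3(BJ)/def2-SVP, ωB97X-D/6-311+G(d,p)//B3LYP-D3(BJ)/def2-SVP lowers the barrier, counted from the reactant at its lowest located minimum, by 1.6 kcal/mol; both barriers are in electronic energy in the gas phase.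

With the shifts in place, the barriers themselves can be set down in the same order. Level after level on the same structures (the saddle point and the minima on both sides, from B3LYP-D3(BJ)/def2-SVP), the barrier in electronic energy above the reactant at its lowest located minimum in the gas phase reads 17.9 kcal/mol at B3LYP-D3(BJ)/def2-SVP, 17.0 kcal/mol at B3LYP/6-31G(d), 14.8 kcal/mol at ωB97M-V/def2-TZVP and 16.3 kcal/mol at ωB97X-D/6-311+G(d,p).

The other question concerns the two ends of the step, the open chain and the ring. The calculation assigns the step a reaction energy that comes to -37.2 kcal/mol in electronic energy between the reactant and the product, each at its lowest located minimum at B3LYP-D3(BJ)/def2-SVP in the gas phase. The single points on the same minima then bring a reaction energy that comes to -39.7 kcal/mol in electronic energy between the reactant and the product, each at its lowest located minimum at B3LYP/6-31G(d)//B3LYP-D3(BJ)/def2-SVP in the gas phase. Next in the series stands a reaction energy that comes to -47.1 kcal/mol in electronic energy between the reactant and the product, each at its lowest located minimum at ωB97M-V/def2-TZVP//B3LYP-D3(BJ)/def2-SVP in the gas phase. The series ends with a reaction energy that comes to -45.6 kcal/mol in electronic energy between the reactant and the product, each at its lowest located minimum at ωB97X-D/6-311+G(d,p)//B3LYP-D3(BJ)/def2-SVP in the gas phase.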